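The first thought on seeing `C=C/C=C/[c:2]1o[cH:8][cH:1][cH:5]1.CCC[CH:4]=[O:7]>>C=C/C=C/[C@@:2]12O[C@@H:8]([CH:1]=[CH:5]1)[O:7][C@H:4]2CCC` would be that this step should be hard. The step drawn here, read from left to right, is a hetero-Diels-Alder reaction of a diene with a heterodienophile. Partner A is `C=C/C=C/[c:2]1[cH:5][cH:1][cH:8]o1`, which bears C1, C2, C5 and C8, and partner B is `CCC[CH:4]=[O:7]`, which bears C4 and O7.

Start with what the drawing itself shows. C2 and C8 are the two ring carbons bonded to the ring oxygen, C1 and C5 are the other two ring carbons, and C2 also carries the dienyl chain. In partner B, C4 carries the propyl chain and a double bond to O7. Two bonds form, C2-C4 and C8-O7, and the ring oxygen ends up as a one-atom bridge in the bicyclic product. In the same step C4-O7 drops to a single bond, C2-C5 and C1-C8 drop to single bonds, and C5-C1 rises to a double bond.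

The forecaster reasoned that the furan ring would have to give up its ring stabilization. It reasoned that an unactivated aliphatic aldehyde should be a poor partner, with no electron-withdrawing group to pull its empty orbital down. Joining two molecules into one should add a large entropic penalty on top. The forecaster inferred a barrier in free energy from these costs, and it expected a transition state lying late on the way to product. The forecaster assumed that the ring would be the nucleophile and the carbonyl carbon the electrophile. It reasoned that C2-C4 should therefore lead. The forecaster expected C8-O7 to be the longer bond at the transition state, because the ring oxygen next to C8 would ease positive character there. It guessed a length for each.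

What has to be known, then? The height of the saddle point, the two lengths at it, and its place on the path. Before any of these, is there one saddle point to ask about at all? In the calculation, the path has a single stage. At the transition state the reacting atoms form a ring of six atoms, and the path is the endo one, with propyl as the reference group.

Any height needs its terms, and here the level is ωB97X-D/def2-SVP//B3LYP-D3(BJ)/def2-SVP in the gas phase, the energies are given in free energy (harmonic, 1 M) and a barrier is counted from the separated molecules, unless something else is named. What separates the two sides once everything has relaxed? The calculation arrives at a reaction energy that comes to 23.0 kcal/mol between the separate, relaxed molecules of the two sides, in free energy (harmonic, 1 M) at ωB97X-D/def2-SVP//B3LYP-D3(BJ)/def2-SVP in the gas phase. What does the saddle point cost, and who pays? The 33.3 kcal/mol of electronic energy to distort partner A, the 20.4 kcal/mol of electronic energy to distort partner B and the electronic interaction energy of -24.6 kcal/mol between them add up to the barrier of 29.1 kcal/mol in electronic energy above the separated molecules at B3LYP-D3(BJ)/def2-SVP in the gas phase. Which pairing of filled and empty orbitals has the closer levels? The gap from the HOMO of partner B to the LUMO of partner A at B3LYP-D3(BJ)/def2-SVP, 5.4 eV, is larger than the gap from the HOMO of partner A to the LUMO of partner B at B3LYP-D3(BJ)/def2-SVP, 4.8 eV. Does the height in free energy hang on the method? On the geometries optimised at B3LYP-D3(BJ)/def2-SVP, the saddle point's and those of the minima on both sides, the barrier in free energy (harmonic, 1 M) above the separated molecules in the gas phase comes to 42.1 kcal/mol at B3LYP-D3(BJ)/def2-SVP, 40.5 kcal/mol at B3LYP-D3(BJ)/6-31G(d), 40.6 kcal/mol at ωB97M-V/def2-TZVP, 43.9 kcal/mol at ωB97X-D/def2-TZVP and 41.6 kcal/mol at ωB97X-D/def2-SVP. The blind forecast of 38.0 kcal/mol for the barrier in free energy (harmonic, 1 M) above the separated molecules at ωB97X-D/def2-SVP//B3LYP-D3(BJ)/def2-SVP in the gas phase came out 3.6 kcal/mol too low.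

Now the geometry of the saddle point, beginning with the carbon-carbon contact. The optimised structure has C2-C4 measuring 1.93 Å at the transition state. The forecast of 2.00 Å for C2-C4 came out 0.07 Å too long, which counts as a hit. At the carbon-oxygen contact, the same structure has C8-O7 measuring 1.87 Å. The forecast of 2.30 Å for C8-O7 came out 0.43 Å too long. The guess that C8-O7 would be the longer bond does not hold: it is slightly shorter than C2-C4. What are these distances to be held against? The product has C2-C4 measuring 1.59 Å at the product end of the path and C8-O7 measuring 1.45 Å.

Distances alone give no position on the path, and a second measure is needed. Here by bond order is meant the Wiberg bond order in the IAO basis, by charge the IAO charge, at B3LYP-D3(BJ)/def2-SVP. The two new contacts show a C2-C4 bond order of 0.54 at the transition state and a C8-O7 bond order of 0.45. Among the bonds already present, the same point has a C4-O7 bond order of 1.31, a C5-C1 bond order of 1.65 and a C2-C5 bond order of 1.16. Has charge passed between the partners by then? Partner A has given up 0.24 e of charge at the transition state, and partner B has taken up 0.24 e of charge at the transition state. Where on partner B can that be seen? C4 carries 0.27 e on C4 at the reactant end of the path and 0.13 e on C4 at the transition state, and O7 carries -0.38 e on O7 at the reactant end of the path and -0.46 e on O7 at the transition state.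

That leaves the place of the saddle point on the path. C2-C4 stands at 59% of its change in bond order, and C8-O7 stands at 50% of its change in bond order. On average the two forming bonds stand at 55% of their change in bond order. The blind forecast that the transition state would be late does not hold: the transition state is central.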